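I start with what sits on the reacting atoms. In `C[S:6]c1ccoc1`, sulfur S6 carries a methyl group and a furan ring. In `[O:5]=[C:7]([O:4][OH:1])c1cc(F)cc(F)c1`, C7 is bonded to a phenyl ring with two fluorine atoms, to the carbonyl oxygen O5 and to O4. O4 is bonded to O1, and O1 carries H1.

Here is the whole step as drawn: `C[S:6]c1ccoc1.Fc1cc(F)cc([C:7](=[O:5])[O:4][OH:1])c1>>C[S@@:6](c1ccoc1)=[O:1].Fc1cc(F)cc([C:7]([OH:5])=[O:4])c1`.

The step drawn here, read from left to right, is an oxidation of a sulfide or thiophene at sulfur by a peracid.

Now I read off the bonds. S6-O1 forms. H1-O5 forms. O1-H1 breaks, and O1-O4 breaks. C7-O5 drops to a single bond, and O4-C7 rises to a double bond. All of that belongs to one saddle point, and the saddle point and the minima on both sides were optimised at B3LYP-D3(BJ)/def2-SVP. Every other level I use is a single point on those structures.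

Two questions are open. How high is this saddle point above the separated molecules? And how far does that number differ from level to level?

Energies are given in electronic energy at B3LYP-D3(BJ)/def2-SVP in the gas phase, unless something else is named, and a barrier is counted from the separated molecules.

I begin at the level of the geometry. The calculation gives a 2.5 kcal/mol barrier in electronic energy above the separated molecules at B3LYP-D3(BJ)/def2-SVP in the gas phase. For the two sides of the step, it gives a reaction energy in electronic energy between the separate, relaxed molecules of the two sides at B3LYP-D3(BJ)/def2-SVP in the gas phase that comes to -29.1 kcal/mol.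

Next I change the basis set alone. Now I have a 3.3 kcal/mol barrier in electronic energy above the separated molecules at B3LYP-D3(BJ)/def2-TZVP//B3LYP-D3(BJ)/def2-SVP in the gas phase. The two sides of the step come out with a reaction energy in electronic energy between the separate, relaxed molecules of the two sides at B3LYP-D3(BJ)/def2-TZVP//B3LYP-D3(BJ)/def2-SVP in the gas phase that comes to -43.6 kcal/mol. In electronic energy in the gas phase, the change from B3LYP-D3(BJ)/def2-SVP to B3LYP-D3(BJ)/def2-TZVP//B3LYP-D3(BJ)/def2-SVP moves the barrier, counted from the separated molecules, by 0.7 kcal/mol, which counts as about the same.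

I keep that basis set and change the functional. Here the saddle point stands at a 7.4 kcal/mol barrier in electronic energy above the separated molecules at PBE0-D3(BJ)/def2-TZVP//B3LYP-D3(BJ)/def2-SVP in the gas phase. The step as a whole has a reaction energy in electronic energy between the separate, relaxed molecules of the two sides at PBE0-D3(BJ)/def2-TZVP//B3LYP-D3(BJ)/def2-SVP in the gas phase that comes to -43.7 kcal/mol. In electronic energy in the gas phase, the change from B3LYP-D3(BJ)/def2-SVP to PBE0-D3(BJ)/def2-TZVP//B3LYP-D3(BJ)/def2-SVP raises the barrier, counted from the separated molecules, by 4.9 kcal/mol.

I keep the basis set once again and take another functional. This time I get a 13.0 kcal/mol barrier in electronic energy above the separated molecules at ωB97M-V/def2-TZVP//B3LYP-D3(BJ)/def2-SVP in the gas phase. For the step as a whole I write down a reaction energy in electronic energy between the separate, relaxed molecules of the two sides at ωB97M-V/def2-TZVP//B3LYP-D3(BJ)/def2-SVP in the gas phase that comes to -43.5 kcal/mol. In electronic energy in the gas phase, the change from B3LYP-D3(BJ)/def2-SVP to ωB97M-V/def2-TZVP//B3LYP-D3(BJ)/def2-SVP raises the barrier, counted from the separated molecules, by 10.5 kcal/mol.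

One level remains, and it changes both the functional and the basis set. It yields a 10.5 kcal/mol barrier in electronic energy above the separated molecules at ωB97X-D/6-311+G(d,p)//B3LYP-D3(BJ)/def2-SVP in the gas phase. Across the step I note a reaction energy in electronic energy between the separate, relaxed molecules of the two sides at ωB97X-D/6-311+G(d,p)//B3LYP-D3(BJ)/def2-SVP in the gas phase that comes to -33.6 kcal/mol. In electronic energy in the gas phase, the change from B3LYP-D3(BJ)/def2-SVP to ωB97X-D/6-311+G(d,p)//B3LYP-D3(BJ)/def2-SVP raises the barrier, counted from the separated molecules, by 8.0 kcal/mol.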